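Bonds to make and break in `N[C:9](C(=O)O)([C-:1]=[NH2+:2])[CH3:8]>>N/[C:9](C(=O)O)=[C:1](\[NH2:2])[CH3:8]`: C8-C1 forms and C8-C9 breaks. A carbon-carbon bond forms, a carbon-carbon bond breaks, a carbon-carbon single bond becomes a double bond and a carbon-nitrogen double bond becomes a single bond: this step and the other members of its class, steps that start from one molecule, taken from a public data set and computed anew, share this pattern of bonds. Of a structure only the changing bonds, and which of them have an atom in common, decide on membership; 10 non-hydrogen atoms is the largest member's size.

The reactant is a neutral molecule built around C9, a saturated carbon with four different groups on it: an amino group, a carboxylic acid group, the methyl carbon C8 and C1. C1 is the other reacting centre. It carries a formal negative charge, has no hydrogen and is doubly bonded to N2, and N2 has two hydrogens and a formal positive charge. The methyl carbon C8 starts on C9 and ends on C1, the atom next door. At the saddle point three of the four labelled atoms form a ring, C8, C1 and C9, and N2 lies outside it. As for the other two bonds, C1-N2 drops to a single bond and C1-C9 rises to a double bond. The product is uncharged, with C1 bearing the methyl group and the amino group of N2 across the new double bond from C9, which bears its amino group and the carboxylic acid group.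

Counted from the minimum at the reactant end of the path: electronic energies, gas phase, geometries from B3LYP-D3(BJ)/def2-SVP throughout. From B3LYP-D3(BJ)/def2-SVP to ωB97M-V/def2-TZVP this step's barrier goes from 36.8 kcal/mol to 39.4 kcal/mol: by +2.6 kcal/mol. That move has a median of +3.5 kcal/mol in its class (137 steps computed alike) and runs from +1.8 kcal/mol to +5.4 kcal/mol in eight of ten: this step lies inside that span. For a next step of this class computed alike, add the class's median to its barrier at B3LYP-D3(BJ)/def2-SVP and allow 1.9 kcal/mol either way for the barrier at ωB97M-V/def2-TZVP: the sum lay that near in eight of ten or more of the steps counted. This step itself: 36.8 kcal/mol at B3LYP-D3(BJ)/def2-SVP against 39.4 kcal/mol at ωB97M-V/def2-TZVP, 2.6 kcal/mol apart; with the median added 40.3 kcal/mol, 0.9 kcal/mol apart: within the allowance. This step is itself among the 137 steps counted.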